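The starting material `COC(OC)[C:1]([S:3][CH2:4][CH:6]=[CH2:8])=[CH2:2]` is an allyl vinyl sulfide. The vinyl carbon C1 carries three things: the terminal methylene C2, the sulfur S3, and a carbon that bears two methoxy groups. On the other side of S3 hangs a plain allyl chain, C4 to C6 to C8, with nothing but hydrogen on it. The dimethoxymethyl group is therefore next to the reacting atoms and takes no part in the bond changes itself.

Counting round from C2 through C1, S3, C4 and C6 to C8 gives six atoms, so the two methylene ends C2 and C8 can meet. In the product `COC(OC)[C:1](=[S:3])[CH2:2][CH2:8][CH:6]=[CH2:4]` the new bond C2-C8 forms and S3-C4 breaks. C1-S3 rises to a double bond, and C4-C6 rises to a double bond too. C2-C1 drops to a single bond, and so does C6-C8. What comes out is a thioketone with a butenyl chain, still flanked by the two methoxy groups. In the calculation the reacting atoms form a ring of six at the saddle point, in a chair shape.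

How high is the climb to that chair? And how far does the answer depend on where the count begins, on the method used for the energy, and on the surroundings? A convention is needed for this: the level is ωB97M-V/def2-TZVP//B3LYP-D3(BJ)/def2-SVP in the gas phase and the energies are given in electronic energy, unless something else is named; a barrier is counted from the reactant at its lowest located minimum.

Computed that way, the step has a 25.6 kcal/mol barrier in electronic energy above the reactant at its lowest located minimum at ωB97M-V/def2-TZVP//B3LYP-D3(BJ)/def2-SVP in the gas phase.

There is only one molecule here, yet the starting point can still be chosen in two ways. Counting along the path itself, the calculation finds a 25.6 kcal/mol barrier in electronic energy above the minimum at the reactant end of the path at ωB97M-V/def2-TZVP//B3LYP-D3(BJ)/def2-SVP in the gas phase.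

What do other methods make of the same geometries? Side by side, with the saddle point and the minima on both sides kept as optimised at B3LYP-D3(BJ)/def2-SVP, the barrier in electronic energy above the reactant at its lowest located minimum in the gas phase comes to 19.7 kcal/mol at B3LYP-D3(BJ)/def2-SVP, 22.9 kcal/mol at M06-2X/6-311+G(d,p), 24.0 kcal/mol at M06-2X/def2-TZVP and 25.6 kcal/mol at ωB97M-V/def2-TZVP. Set against the method of the geometry, in electronic energy in the gas phase, the change from B3LYP-D3(BJ)/def2-SVP to M06-2X/6-311+G(d,p)//B3LYP-D3(BJ)/def2-SVP raises the barrier, counted from the reactant at its lowest located minimum, by 3.2 kcal/mol. With the other basis set, in electronic energy in the gas phase, the change from B3LYP-D3(BJ)/def2-SVP to M06-2X/def2-TZVP//B3LYP-D3(BJ)/def2-SVP raises the barrier, counted from the reactant at its lowest located minimum, by 4.3 kcal/mol.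

What does a solvent model do to the number? For acetonitrile, going from the gas phase to a conductor-like polarizable continuum model of acetonitrile at B3LYP-D3(BJ)/def2-SVP, in electronic energy, lowers the barrier, counted from the reactant at its lowest located minimum, by 1.3 kcal/mol. In the second acetonitrile model, going from the gas phase to the SMD (solvation model based on density) continuum model of acetonitrile at B3LYP-D3(BJ)/def2-SVP, in electronic energy, lowers the barrier, counted from the reactant at its lowest located minimum, by 1.9 kcal/mol. For toluene, going from the gas phase to a conductor-like polarizable continuum model of toluene at B3LYP-D3(BJ)/def2-SVP, in electronic energy, moves the barrier, counted from the reactant at its lowest located minimum, by 0.7 kcal/mol, which counts as about the same. Finally, going from the gas phase to the SMD (solvation model based on density) continuum model of toluene at B3LYP-D3(BJ)/def2-SVP, in electronic energy, lowers the barrier, counted from the reactant at its lowest located minimum, by 1.3 kcal/mol.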